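Let us start with what is drawn, taking one member as the model: `C1C[N+:1]([O-:4])=[CH:8]C1.C[C:2]#[C:5]c1cccnc1>>C[C:2]1=[C:5](c2cccnc2)[C@H:8]2CCC[N:1]2[O:4]1`. On the alkyne `C[C:2]#[C:5]c1cccnc1`, C2 carries a methyl group and C5 carries the 3-pyridyl ring. On the nitrone `[O-:4][N+:1]1=[CH:8]CCC1`, C8 bears one hydrogen and belongs to a ring of five atoms together with N1, and O4 is attached to N1. In every member two bonds form, C8-C5 and O4-C2, while C2-C5 drops from a triple to a double bond and C8-N1 drops to a single bond. At the transition state the reacting atoms C8, C5, C2, O4 and N1 make up a ring of five atoms.

What we vary is the group on C5. Two members carry a pyridyl ring joined to C5 through a ring carbon. One is the 3-pyridyl ring we have just drawn, where one ring carbon stands between the attachment carbon and the ring nitrogen. The other is the 2-pyridyl ring of `C[C:2]#[C:5]c1ccccn1`, where the ring nitrogen is bonded to the attachment carbon. The remaining two carry alkyl groups: the straight propyl chain of `C[C:2]#[C:5]CCC` and the isopropyl group of `C[C:2]#[C:5]C(C)C`, branched at the carbon attached to C5.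

From the structures alone, what should happen to the barriers? The forecaster reasoned that a pyridyl ring conjugated with the triple bond would lower the empty orbital of the alkyne and spread out the charge building at C5. The pyridyl members should then have lower barriers than the two alkyl members. The forecaster judged that the 2-pyridyl ring would withdraw electrons from C5 more strongly than the 3-pyridyl ring, and that the 2-pyridyl member should have the lowest barrier. The forecaster thought that propyl and isopropyl would donate electrons comparably. It reasoned that the branch of the isopropyl group would impede C5 on its way to C8, and that the propyl chain could turn away. The isopropyl member should then have the highest barrier, with the propyl member next.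

Before we write down an energy, we fix the convention: unless something else is named, an energy here is an electronic energy at ωB97M-V/def2-TZVP on geometries from B3LYP-D3(BJ)/def2-SVP in the gas phase and a barrier is counted from the separated molecules. Now the barriers.

The blind forecast that the barriers would rise in the order the 2-pyridyl member, the 3-pyridyl member, the propyl member and the isopropyl member holds as far as the calculation tells them apart: in rising order of the barrier in electronic energy above the separated molecules at ωB97M-V/def2-TZVP//B3LYP-D3(BJ)/def2-SVP in the gas phase: the 2-pyridyl member, 9.2 kcal/mol; the 3-pyridyl member, 11.0 kcal/mol; the isopropyl member, 14.7 kcal/mol, and the propyl member, 15.0 kcal/mol, about the same. Across the series we have a range of 5.8 kcal/mol between the lowest and the highest value of the barrier in electronic energy above the separated molecules at ωB97M-V/def2-TZVP//B3LYP-D3(BJ)/def2-SVP in the gas phase in the series.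

We turn to the products of each reaction. In rising order of the reaction energy in electronic energy between the separate, relaxed molecules of the two sides at ωB97M-V/def2-TZVP//B3LYP-D3(BJ)/def2-SVP in the gas phase: the 2-pyridyl member, -54.6 kcal/mol; the 3-pyridyl member, -50.4 kcal/mol, and the propyl member, -49.7 kcal/mol, about the same; the isopropyl member, -48.1 kcal/mol. Does the reaction energy go along with the barrier here?

Among the four members, in every pair that differs in both, the lower barrier in electronic energy above the separated molecules at ωB97M-V/def2-TZVP//B3LYP-D3(BJ)/def2-SVP in the gas phase goes with the lower reaction energy between the separate, relaxed molecules of the two sides; in one further pair the barrier differs though the reaction energy does not.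

Now we look at the two new bonds at the transition state. By bond order is meant the Wiberg bond order in the IAO basis, at B3LYP-D3(BJ)/def2-SVP. On that measure, the transition state is early in all four members. We take the pyridyl members to begin with. C8-C5 stands at 30% of its change in bond order at the transition state of the 2-pyridyl member, and O4-C2 stands at 33% of its change in bond order. At the transition state of the 2-pyridyl member, O4-C2 and C8-C5 are about equally far along. C8-C5 stands at 30% of its change in bond order at the transition state of the 3-pyridyl member, and O4-C2 stands at 35% of its change in bond order. Then we write up the alkyl members. C8-C5 stands at 34% of its change in bond order at the transition state of the isopropyl member, and O4-C2 stands at 29% of its change in bond order. C8-C5 stands at 35% of its change in bond order at the transition state of the propyl member, and O4-C2 stands at 29% of its change in bond order.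

We can also read these two bonds as distances, taking C8-C5 to begin with. In rising order of the length of C8-C5 at the transition state: the propyl member, 2.18 Å, and the isopropyl member, 2.19 Å, about the same; the 2-pyridyl member, 2.26 Å, and the 3-pyridyl member, 2.27 Å, about the same. Does the C8-C5 distance go along with the barrier?

Among the four members, in every pair that differs in both, the lower barrier in electronic energy above the separated molecules at ωB97M-V/def2-TZVP//B3LYP-D3(BJ)/def2-SVP in the gas phase goes with the longer C8-C5 distance at the transition state; in one further pair the barrier differs though that distance does not.

The other new bond is O4-C2. In rising order of the length of O4-C2 at the transition state: the 3-pyridyl member, 1.97 Å, and the 2-pyridyl member, 2.00 Å, about the same; the isopropyl member, 2.12 Å, and the propyl member, 2.12 Å, about the same. Does the O4-C2 distance go along with the barrier?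

Among the four members, in every pair that differs in both, the lower barrier in electronic energy above the separated molecules at ωB97M-V/def2-TZVP//B3LYP-D3(BJ)/def2-SVP in the gas phase goes with the shorter O4-C2 distance at the transition state; in one further pair the barrier differs though that distance does not.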